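Begin with what the forecaster could see: the structures, the bonds that change, the level and the medium. It could see no length, no energy and no other number from the calculation. You start from the same place, so here is the step as drawn: `CC[C@@:6]1(c2ccccc2Cl)[CH2:1][C:8](=O)[O:7]1>>CC[C:6](c1ccccc1Cl)=[O:7].O=[C:8]=[CH2:1]`.

The step drawn here, read from left to right, is a [2+2] cycloreversion of a beta-lactone to a ketene and a carbonyl compound.

What can you read off the drawing? The lactone has a four-membered ring. That ring holds C6, C1, C8 and O7. C6 is quaternary, and it bears an ethyl group and a chlorophenyl group with the chlorine in the ortho position. C1 is a methylene group, bonded to C6 and to C8. C8 is the carbonyl carbon, and it is bonded to O7, which closes the ring back to C6. Two ring bonds break, C1-C6 and O7-C8. Nothing joins atoms that were apart. C6-O7 rises to a double bond, which gives the ketone `CC[C:6](=[O:7])c1ccccc1Cl`, and C1-C8 rises to a double bond, which gives `[CH2:1]=[C:8]=O`. The ethyl group and the aryl ring stay on C6 and leave with the ketone. The carbonyl oxygen on C8 stays where it is and ends up in the ketene.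

Now let me give you the line of thought from the forecast, before any number appears. Which bond should stretch the most? The forecaster reasoned that positive charge building on C6 would spread into the aryl ring and be stabilised by the ethyl group. It expected the negative charge at C1 to spread onto the carbonyl at C8. The forecaster concluded that C1-C6 should be stretched a long way at the transition state. What about the other bond? The forecaster thought the lone pair of O7 would keep feeding the carbonyl at C8 until late, and it reasoned that O7-C8 would stretch more moderately. Where should the transition state sit? The forecaster concluded that it would be central, roughly midway along the progress coordinate. And how high should the climb be? The forecaster argued that a four-centre geometry could not reach a truly favourable orbital alignment. The forecaster guessed its barrier from that argument.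

Now turn to the calculation. Energies are given in electronic energy at B3LYP-D3(BJ)/def2-SVP in the gas phase, unless something else is named, and a barrier is counted from the reactant at its lowest located minimum. How much does the whole step cost? From one side of the arrow to the other, the calculation has a reaction energy of 30.9 kcal/mol in electronic energy between the separate, relaxed molecules of the two sides at B3LYP-D3(BJ)/def2-SVP in the gas phase. And the climb itself? It comes out as a barrier of 51.0 kcal/mol in electronic energy above the reactant at its lowest located minimum at B3LYP-D3(BJ)/def2-SVP in the gas phase. The blind forecast of 50.0 kcal/mol for the barrier in electronic energy above the reactant at its lowest located minimum at B3LYP-D3(BJ)/def2-SVP in the gas phase lies 1.0 kcal/mol under the calculated value and counts as a hit.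

Next, look at the ring bonds one at a time. For the carbon-carbon bond you begin from C1-C6 at 1.55 Å at the reactant end of the path, and next comes C1-C6 at 2.41 Å at the transition state. The forecast of 2.10 Å for C1-C6 is 0.31 Å shorter than the calculated value. Turn now to the carbon-oxygen bond of the ring, which opens at O7-C8 at 1.37 Å at the reactant end of the path and reaches O7-C8 at 1.62 Å at the transition state. For this bond, the forecast of 1.78 Å for O7-C8 is 0.16 Å longer than the calculated value.

How far has each bond changed at that point? By bond order is meant the Wiberg bond order in the IAO basis, by charge the IAO charge. The two ring bonds that break show C1-C6 with a bond order of 0.29 at the transition state and O7-C8 with a bond order of 0.60. The other two ring bonds carry C1-C8 with a bond order of 1.37 and C6-O7 with a bond order of 1.29. Put the breaking pair on a scale from reactant to product: C1-C6 has covered 70% of the way to its product bond order, and O7-C8 has covered 42% of the way to its product bond order. At the transition state, C1-C6 is further along than O7-C8. Along the path the bonds change in one stage.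

Where does that leave the transition state as a whole? On average the two breaking bonds stand at 56% of their change in bond order at the transition state. The blind forecast that the transition state would be central holds: the transition state is central.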